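`CC(=O)[C:3]#[N+:1][O-:4].C[C:9](C)=[S:5]`

The ring to watch has five atoms, C3, N1, O4, C9 and S5, and it closes in this reaction: `CC(=O)[C:3]#[N+:1][O-:4].C[C:9](C)=[S:5]>>CC(=O)[C:3]1=[N:1][O:4][C:9](C)(C)[S:5]1`. The step drawn here, read from left to right, is a 1,3-dipolar cycloaddition of a nitrile oxide to a thiocarbonyl group. Partner A is `CC(=O)[C:3]#[N+:1][O-:4]`, which bears N1, C3 and O4, and partner B is `C[C:9](C)=[S:5]`, which bears S5 and C9. Partner A carries an acetyl group on C3, with a formal plus charge on N1 and a formal minus charge on O4. Partner B carries two methyl groups on C9, and S5 sits doubly bonded to that carbon. Two bonds have to form, C3-S5 and O4-C9. S5-C9 drops to a single bond. C3-N1 is drawn triple in partner A and double in the product. In the product the formal charges are gone, the acetyl group stays on C3, now a ring atom, and C9 holds both methyl groups.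

Does the path pass through an intermediate, or does it run straight through? The path runs in one stage. How close have the atoms come at the transition state? The calculation finds 2.45 Å for C3-S5 and 2.35 Å for O4-C9 at the transition state. The closed ring has C3-S5 at 1.78 Å at the product end of the path and O4-C9 at 1.45 Å. The charges are IAO charges and the bond orders are of Wiberg's kind, in the IAO basis, at B3LYP-D3(BJ)/def2-SVP. How far have the new bonds come at that point? C3-S5 has made 26% of its change in bond order at the transition state, and O4-C9 has made 22% of its change in bond order. The two forming bonds have made 24% of their change in bond order on average, and this is an early transition state. The bonds already present in the reactants show C3-N1 with a bond order of 2.10 at the transition state, S5-C9 with a bond order of 1.58 and N1-O4 with a bond order of 1.45.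

Which partner gives electrons at the transition state? Charges come to a net charge of 0.00 e on partner A at the transition state and a net charge of 0.00 e on partner B at the transition state. The frontier orbitals add a second view: the gap from the HOMO of partner B to the LUMO of partner A at B3LYP-D3(BJ)/def2-SVP, 3.5 eV, is smaller than the gap from the HOMO of partner A to the LUMO of partner B at B3LYP-D3(BJ)/def2-SVP, 5.8 eV.

The level is PBE0-D3(BJ)/def2-TZVP//B3LYP-D3(BJ)/def2-SVP in the gas phase and the energies are given in electronic energy, unless something else is named; a barrier is counted from the complex of the two partners. What does it cost to bend each partner into its shape there? The electronic distortion energy of partner A at B3LYP-D3(BJ)/def2-SVP in the gas phase, 12.6 kcal/mol, is larger than that of partner B, 2.8 kcal/mol. Next comes an electronic interaction energy of -16.1 kcal/mol between the two distorted partners at the transition state at B3LYP-D3(BJ)/def2-SVP in the gas phase. How high is the climb? The calculation gives a barrier of 7.9 kcal/mol in electronic energy above the complex of the two partners at PBE0-D3(BJ)/def2-TZVP//B3LYP-D3(BJ)/def2-SVP in the gas phase. And where does the step end? The path closes with a -37.4 kcal/mol reaction energy in electronic energy between the minima at the two ends of the path at PBE0-D3(BJ)/def2-TZVP//B3LYP-D3(BJ)/def2-SVP in the gas phase.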